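Start with the drawing, and read the labels off `FC(F)(F)c1ccc([C:6]2=[CH:1][C@H:4]3O[C@@H:2]2[CH:7]=[CH:5]3)cc1`. You see two bridgehead carbons, C2 and C4, each bearing a hydrogen. An oxygen atom links them, and so do two bridges of two carbons each. One bridge is C6 and C1, joined by a double bond, with C6 on C2 and C1 on C4. C6 carries an aryl ring with a trifluoromethyl group on it, and C1 carries a hydrogen. The other bridge is C7 and C5, also joined by a double bond, with C7 on C2 and C5 on C4, and it carries nothing but hydrogen. What can come apart here? Either bridge can leave as an alkyne, and the rest of the molecule then closes up as a furan.

Take path 2 to begin with: `FC(F)(F)c1ccc([C:6]2=[CH:1][C@H:4]3O[C@@H:2]2[CH:7]=[CH:5]3)cc1>>FC(F)(F)c1ccc([C:6]#[CH:1])cc1.o1[cH:4][cH:5][cH:7][cH:2]1`. Here C4-C1 and C2-C6 break. C6-C1 rises to a triple bond, C4-C5 and C7-C2 rise to double bonds, and C5-C7 drops to a single bond. The aryl ring leaves with the alkyne, and a plain furan remains. Now path 1: `FC(F)(F)c1ccc([C:6]2=[CH:1][C@H:4]3O[C@@H:2]2[CH:7]=[CH:5]3)cc1>>FC(F)(F)c1ccc(-[c:6]2[cH:1][cH:4]o[cH:2]2)cc1.[CH:5]#[CH:7]`. Here C4-C5 and C2-C7 break. C7-C5 rises to a triple bond, C4-C1 and C6-C2 rise to double bonds, and C1-C6 drops to a single bond. Bare acetylene leaves, and the aryl ring stays on C6 of the new furan.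

What did a forecaster make of this fork, with the structures alone in front of it? The forecaster reasoned that the aryl ring on C6 was strongly electron withdrawing. The forecaster argued that this group would assist the electron flow from the forming furan into the departing alkyne on path 2. It thought that the match between an electron-poor double bond and an electron-rich furan would lower the forward and the reverse barrier alike, since the two directions would share a transition state. On path 1 the departing acetylene should be unactivated, and the forecaster judged that the aryl group would be a mere spectator there. The forecaster expected that path 2 would have the lower barrier.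

The level is ωB97M-V/def2-TZVP//B3LYP-D3(BJ)/def2-SVP in the gas phase and the energies are given in electronic energy, unless something else is named; a barrier is counted from the reactant at its lowest located minimum. The blind forecast that path 2 would have the lower barrier does not hold: the barrier in electronic energy above the reactant at its lowest located minimum at ωB97M-V/def2-TZVP//B3LYP-D3(BJ)/def2-SVP in the gas phase on path 1, 41.6 kcal/mol, and that on path 2, 41.5 kcal/mol, are about the same.

How far has each path come at its transition state? The bond orders are of Wiberg's kind, in the IAO basis and the charges are IAO charges, at B3LYP-D3(BJ)/def2-SVP. On path 2 you watch the two breaking bonds: C4-C1 has made 46% of its change in bond order at the transition state of path 2, and C2-C6 has made 72% of its change in bond order. On path 1 the breaking pair is the other one: C4-C5 has made 63% of its change in bond order at the transition state of path 1, and C2-C7 has made 57% of its change in bond order.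

Now put the two barriers next to each other. The barrier in electronic energy above the reactant at its lowest located minimum at ωB97M-V/def2-TZVP//B3LYP-D3(BJ)/def2-SVP in the gas phase of path 2 and that of path 1 lie 0.1 kcal/mol apart, which counts as about the same. Path 2 and path 1 lie too close to name a winner.

What, then, sets the two transition states apart? Begin with their shape: at the transition state of path 2, C4-C1 is less advanced than C2-C6, and the transition state is central in both paths. At the bridgeheads, the two paths are about the same in the charge on C4 and the charge on C2, all at the transition state. Turn next to the two carbons of each departing bridge. Path 2 shows a charge of -0.06 e on C6 at the transition state of path 2 beside a charge of -0.20 e on C1. Path 1 shows a charge of -0.21 e on C7 at the transition state of path 1 beside a charge of -0.22 e on C5.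

And the two ends of each reaction, once the fragments have separated? The reaction energy in electronic energy between the separate, relaxed molecules of the two sides at ωB97M-V/def2-TZVP//B3LYP-D3(BJ)/def2-SVP in the gas phase on path 2, 14.4 kcal/mol, is lower than that on path 1, 16.3 kcal/mol. One pair of barriers remains for you to read. The barrier in electronic energy above the reactant at its lowest located minimum at B3LYP-D3(BJ)/def2-SVP in the gas phase on path 2, 34.6 kcal/mol, is lower than that on path 1, 36.8 kcal/mol.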